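`COC(=O)[C:7]1=[CH:4][C@@H:6]2[C@H](C)[C@@H](Br)[C@H:2]1[O:8][C:3]2=O`

C6-C3 and C2-O8 are the two bonds that have to break in `COC(=O)[C:7]1=[CH:4][C@@H:6]2[C@H](C)[C@@H](Br)[C@H:2]1[O:8][C:3]2=O>>COC(=O)[C:7]1=[CH:2][C@H](Br)[C@@H](C)[CH:6]=[CH:4]1.O=[C:3]=[O:8]`. Among the remaining atoms, C6-C4 rises to a double bond and C7-C2 rises to a double bond, while C4-C7 drops to a single bond. O8-C3 rises to a double bond in the departing carbon dioxide. The step drawn here, read from left to right, is a retro-Diels-Alder loss of carbon dioxide from the bicyclic adduct of a 2-pyrone and an alkene.

How high is the saddle point between these structures, and can one number say it? Which kind of energy is quoted, and from which point is it counted? Throughout, energies are given in electronic energy at ωB97M-V/def2-TZVP//B3LYP-D3(BJ)/def2-SVP in the gas phase, unless something else is named, and a barrier is counted from the reactant at its lowest located minimum. On that footing, the saddle point stands at a 40.4 kcal/mol barrier in electronic energy above the reactant at its lowest located minimum at ωB97M-V/def2-TZVP//B3LYP-D3(BJ)/def2-SVP in the gas phase.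

What happens to the figure once the vibrations enter through their zero-point motion? Going from electronic energy to electronic energy with zero-point energy at B3LYP-D3(BJ)/def2-SVP in the gas phase lowers the barrier, counted from the reactant at its lowest located minimum, by 2.8 kcal/mol. The saddle point now lies at a 37.6 kcal/mol barrier in electronic energy with zero-point energy above the reactant at its lowest located minimum at ωB97M-V/def2-TZVP//B3LYP-D3(BJ)/def2-SVP in the gas phase.

And the next kind of energy? Going from electronic energy to enthalpy at B3LYP-D3(BJ)/def2-SVP in the gas phase lowers the barrier, counted from the reactant at its lowest located minimum, by 2.4 kcal/mol. The saddle point now lies at a 38.0 kcal/mol barrier in enthalpy above the reactant at its lowest located minimum at ωB97M-V/def2-TZVP//B3LYP-D3(BJ)/def2-SVP in the gas phase.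

Where does free energy place it? Going from electronic energy to free energy (harmonic, 1 atm) at B3LYP-D3(BJ)/def2-SVP in the gas phase lowers the barrier, counted from the reactant at its lowest located minimum, by 3.2 kcal/mol. The calculation arrives at a 37.2 kcal/mol barrier in free energy (harmonic, 1 atm) above the reactant at its lowest located minimum at ωB97M-V/def2-TZVP//B3LYP-D3(BJ)/def2-SVP in the gas phase.

What of the soft vibrations? The treatment of low modes after Grimme gives each vibration an entropy between that of a harmonic oscillator and that of a free rotor, the closer to the rotor the softer the vibration, and keeps zero-point energy and enthalpy harmonic. That treatment leaves a 37.2 kcal/mol barrier in free energy (low modes after Grimme, 1 atm) above the reactant at its lowest located minimum at ωB97M-V/def2-TZVP//B3LYP-D3(BJ)/def2-SVP in the gas phase.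

Which figures belong to the other standard state? The harmonic treatment yields a 37.2 kcal/mol barrier in free energy (harmonic, 1 M) above the reactant at its lowest located minimum at ωB97M-V/def2-TZVP//B3LYP-D3(BJ)/def2-SVP in the gas phase. The treatment after Grimme yields a 37.2 kcal/mol barrier in free energy (low modes after Grimme, 1 M) above the reactant at its lowest located minimum at ωB97M-V/def2-TZVP//B3LYP-D3(BJ)/def2-SVP in the gas phase.

From where else can the count begin? One molecule enters this step, with no partner, and the path has a minimum of its own at its reactant end. That starting point gives a 40.1 kcal/mol barrier in electronic energy above the minimum at the reactant end of the path at ωB97M-V/def2-TZVP//B3LYP-D3(BJ)/def2-SVP in the gas phase.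

Where does the step lead? The step shows a -12.3 kcal/mol reaction energy in electronic energy between the minima at the two ends of the path at B3LYP-D3(BJ)/def2-SVP in the gas phase. It shows a -8.2 kcal/mol reaction energy in electronic energy between the minima at the two ends of the path at ωB97M-V/def2-TZVP//B3LYP-D3(BJ)/def2-SVP in the gas phase.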